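Question: for the rearrangement `[H]/N=[C:7]1\[CH:9]=[C:4](C)O[C:3]1(C)C>>C[C:4]1([CH:9]=[C:7]=N)O[C:3]1(C)C`, follow the reacting bonds along the computed path and state where the transition state lies, in which order the bonds change, and how high the barrier is.

Answer. One bond has to be made and one has to be broken: C3-C4 forms and C3-C7 breaks. The reactant `[H]/N=[C:7]1\[CH:9]=[C:4](C)O[C:3]1(C)C` is a ring of five atoms, made up of the oxygen, C3, C7, C9 and C4. C3 carries two methyl groups and is bonded to the oxygen and to C7. C7 carries the exocyclic imine nitrogen. C9 bears one hydrogen and is drawn with a double bond to C4, which holds a methyl group and is bonded to the ring oxygen. In the product `C[C:4]1([CH:9]=[C:7]=N)O[C:3]1(C)C` the oxygen, C3 and C4 make up a ring of three atoms, and C4 now carries a side chain that runs through C9 and C7 to the nitrogen. As drawn, C4-C9 drops to a single bond and C7-C9 rises to a double bond. C3 thus leaves C7 and attaches itself to C4, while the oxygen keeps both of its carbon neighbours. The reacting atoms C3, C4, C9 and C7 form a ring of four atoms at the transition state.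

Three things are open. Do the making and the breaking go hand in hand, or one after the other? Where on the path does the transition state lie? How high is the climb?

Two conventions are needed to read the path. For the energies, what follows is electronic energy at B3LYP-D3(BJ)/def2-SVP in the gas phase wherever nothing else is named, with each barrier counted from the minimum at the reactant end of the path. For the bonds, the bond orders are of Wiberg's kind, in the IAO basis and the charges are IAO charges.

The place to look is C3 and its two contacts, the old one to C7 and the new one to C4, taken at a point in the middle of the path. In the calculation, 51% into the stretch of the path in which the bonds change, the electronic energy at B3LYP-D3(BJ)/def2-SVP in the gas phase stands at 91.4 kcal/mol above the minimum at the reactant end of the path; C3-C4 is 2.06 Å long (bond order 0.34), C3-C7 is 2.44 Å long (0.27).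

On the question of sequence, along the path C3-C4 lags behind C3-C7.

As for the location of the saddle point, the transition state lies at 61% of the stretch of the path in which the bonds change.

The height of the climb comes next. The path passes over a barrier in electronic energy above the minimum at the reactant end of the path at B3LYP-D3(BJ)/def2-SVP in the gas phase that comes to 93.3 kcal/mol. A single-point energy on the same geometries yields a barrier in electronic energy above the minimum at the reactant end of the path at ωB97M-V/def2-TZVP//B3LYP-D3(BJ)/def2-SVP in the gas phase that comes to 98.0 kcal/mol.

What remains is the product end of the path, where the thing to inspect is the ring of three atoms around the oxygen and the distance between C3 and its former partner C7. The computed path shows that 98% into the stretch of the path in which the bonds change, the electronic energy at B3LYP-D3(BJ)/def2-SVP in the gas phase stands at 76.2 kcal/mol above the minimum at the reactant end of the path; C3-C4 is 1.64 Å long (bond order 0.86), C3-C7 is 2.66 Å long (0.02).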